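Bonds to make and break, reading `C/[N:9]=[N+:4](\C)[N-:8]C(=O)C(F)(F)F.FC(F)(F)[C:1]#[CH:7]>>C[N:9]1[N:4](C)[N:8](C(=O)C(F)(F)F)[C:1](C(F)(F)F)=[CH:7]1`: N9-C7 forms, N8-C1 forms, N9-N4 drops to a single bond and C7-C1 drops to a double bond. No bond breaks outright in the drawing. On the left, N4 carries the formal plus charge and a methyl group, N8 carries the formal minus charge and the trifluoroacetyl group, and N9 carries the other methyl group. On the alkyne, C1 bears the trifluoromethyl group and C7 bears hydrogen. The chain ends N9 and N8 are the atoms that join C7 and C1, so the product is a five-membered ring of N9, N4, N8, C1 and C7, with its double bond between C1 and C7.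

The step drawn here, read from left to right, is a 1,3-dipolar cycloaddition of an azimine to an alkyne.

The saddle point and the minima on both sides were optimised at B3LYP-D3(BJ)/def2-SVP, and at that saddle point N9, N4, N8, C1 and C7 form a ring of five atoms. Every other level in these notes is a single point on those geometries. Open questions for later me: how high is the barrier, what does each of the other levels give for this one saddle point, what happens to the reaction energy, and how far does each barrier sit from the home value?

What follows is electronic energy at B3LYP-D3(BJ)/def2-SVP in the gas phase wherever nothing else is named, with each barrier counted from the separated molecules. The climb to the saddle point comes out as a 5.1 kcal/mol barrier in electronic energy above the separated molecules at B3LYP-D3(BJ)/def2-SVP in the gas phase. The first single point on those geometries yields a 4.5 kcal/mol barrier in electronic energy above the separated molecules at B3LYP-D3(BJ)/6-31G(d)//B3LYP-D3(BJ)/def2-SVP in the gas phase. The second one, with a new basis set, yields an 11.7 kcal/mol barrier in electronic energy above the separated molecules at B3LYP-D3(BJ)/def2-TZVP//B3LYP-D3(BJ)/def2-SVP in the gas phase. Changing to another functional for the third brings a 6.4 kcal/mol barrier in electronic energy above the separated molecules at M06-2X/6-31G(d)//B3LYP-D3(BJ)/def2-SVP in the gas phase. The fourth single point closes the list with a 10.9 kcal/mol barrier in electronic energy above the separated molecules at ωB97M-V/def2-TZVP//B3LYP-D3(BJ)/def2-SVP in the gas phase.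

Now the product side, with the ring as the end point. The home value for the whole step is a reaction energy of -67.4 kcal/mol in electronic energy between the separate, relaxed molecules of the two sides at B3LYP-D3(BJ)/def2-SVP in the gas phase. The first single point assigns it a reaction energy of -66.0 kcal/mol in electronic energy between the separate, relaxed molecules of the two sides at B3LYP-D3(BJ)/6-31G(d)//B3LYP-D3(BJ)/def2-SVP in the gas phase. From the second comes a reaction energy of -55.1 kcal/mol in electronic energy between the separate, relaxed molecules of the two sides at B3LYP-D3(BJ)/def2-TZVP//B3LYP-D3(BJ)/def2-SVP in the gas phase. The third assigns a reaction energy of -70.3 kcal/mol in electronic energy between the separate, relaxed molecules of the two sides at M06-2X/6-31G(d)//B3LYP-D3(BJ)/def2-SVP in the gas phase. The fourth gives a reaction energy of -63.7 kcal/mol in electronic energy between the separate, relaxed molecules of the two sides at ωB97M-V/def2-TZVP//B3LYP-D3(BJ)/def2-SVP in the gas phase.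

Final item for these notes: the shift of each barrier from the home value, taken in the order used above. For the first single point, set against B3LYP-D3(BJ)/def2-SVP, B3LYP-D3(BJ)/6-31G(d)//B3LYP-D3(BJ)/def2-SVP moves the barrier, counted from the separated molecules, by 0.6 kcal/mol, which counts as about the same, both in electronic energy in the gas phase. For the second, set against B3LYP-D3(BJ)/def2-SVP, B3LYP-D3(BJ)/def2-TZVP//B3LYP-D3(BJ)/def2-SVP raises the barrier, counted from the separated molecules, by 6.6 kcal/mol, both in electronic energy in the gas phase. With the third, set against B3LYP-D3(BJ)/def2-SVP, M06-2X/6-31G(d)//B3LYP-D3(BJ)/def2-SVP raises the barrier, counted from the separated molecules, by 1.3 kcal/mol, both in electronic energy in the gas phase. And for the fourth, set against B3LYP-D3(BJ)/def2-SVP, ωB97M-V/def2-TZVP//B3LYP-D3(BJ)/def2-SVP raises the barrier, counted from the separated molecules, by 5.8 kcal/mol, both in electronic energy in the gas phase.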